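What is the barrier of the step `F[C:3]1=[CH:4][CH2:5][N:8]=[N:2][C@H:7]1c1ccccc1>>F/[C:3]([CH:4]=[CH2:5])=[CH:7]\c1ccccc1.[N:8]#[N:2]`, and which of its several possible numbers is meant?

Fluorine sits on C3 and a phenyl group on C7. C7 is bonded to C3 and N2, and C5, a methylene carbon, is bonded to C4 and N8. N2 and N8 share a double bond, and so do C3 and C4. The reactant is a six-membered ring. As drawn, from left to right, this step is a retro-Diels-Alder loss of dinitrogen from a 3,6-dihydropyridazine to a diene. Two bonds break, C5-N8 and C7-N2. N2-N8 rises to a triple bond, C5-C4 rises to a double bond, C3-C7 rises to a double bond, and C4-C3 drops to a single bond.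

The forecaster reasoned that both carbon-nitrogen bonds would loosen in a single cyclic transition state. It reasoned that this transition state would already enjoy the stabilization of the forming triple bond. It expected the phenyl group on C7 to help further as C7-N2 stretched. The forecaster expected a strongly downhill reaction, because a triple bond and a conjugated diene would replace a nitrogen-nitrogen double bond and two carbon-nitrogen single bonds.

What follows is electronic energy at ωB97M-V/def2-TZVP on geometries from B3LYP-D3(BJ)/def2-SVP in the gas phase wherever nothing else is named, with each barrier counted from the reactant at its lowest located minimum. The calculation gives a 10.7 kcal/mol barrier in electronic energy above the reactant at its lowest located minimum at ωB97M-V/def2-TZVP//B3LYP-D3(BJ)/def2-SVP in the gas phase. The blind forecast of 28.0 kcal/mol for the barrier in electronic energy above the reactant at its lowest located minimum at ωB97M-V/def2-TZVP//B3LYP-D3(BJ)/def2-SVP in the gas phase was 17.3 kcal/mol too high.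

This bare electronic value is the starting point for the other kinds of energy. Zero-point energy is the vibrational energy that a molecule keeps even in its lowest vibrational state. The first correction brings an 8.9 kcal/mol barrier in electronic energy with zero-point energy above the reactant at its lowest located minimum at ωB97M-V/def2-TZVP//B3LYP-D3(BJ)/def2-SVP in the gas phase. The next rung is a 9.0 kcal/mol barrier in enthalpy above the reactant at its lowest located minimum at ωB97M-V/def2-TZVP//B3LYP-D3(BJ)/def2-SVP in the gas phase. Then comes a 9.0 kcal/mol barrier in free energy (harmonic, 1 atm) above the reactant at its lowest located minimum at ωB97M-V/def2-TZVP//B3LYP-D3(BJ)/def2-SVP in the gas phase. Beside it stands an 8.9 kcal/mol barrier in free energy (low modes after Grimme, 1 atm) above the reactant at its lowest located minimum at ωB97M-V/def2-TZVP//B3LYP-D3(BJ)/def2-SVP in the gas phase. The remaining two are a 9.0 kcal/mol barrier in free energy (harmonic, 1 M) above the reactant at its lowest located minimum at ωB97M-V/def2-TZVP//B3LYP-D3(BJ)/def2-SVP in the gas phase and an 8.9 kcal/mol barrier in free energy (low modes after Grimme, 1 M) above the reactant at its lowest located minimum at ωB97M-V/def2-TZVP//B3LYP-D3(BJ)/def2-SVP in the gas phase.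

The level of theory is the next thing to vary. On the geometries optimised at B3LYP-D3(BJ)/def2-SVP, the saddle point's and those of the minima on both sides, the barrier in electronic energy above the reactant at its lowest located minimum in the gas phase comes to 6.7 kcal/mol at B3LYP-D3(BJ)/def2-SVP, 9.5 kcal/mol at M06-2X/def2-TZVP, 11.4 kcal/mol at ωB97X-D/6-311+G(d,p), 12.3 kcal/mol at ωB97X-D/def2-SVP and 10.7 kcal/mol at ωB97M-V/def2-TZVP. Taken one at a time, going from B3LYP-D3(BJ)/def2-SVP to M06-2X/def2-TZVP//B3LYP-D3(BJ)/def2-SVP, in electronic energy in the gas phase, raises the barrier, counted from the reactant at its lowest located minimum, by 2.8 kcal/mol. In the same comparison, going from B3LYP-D3(BJ)/def2-SVP to ωB97X-D/6-311+G(d,p)//B3LYP-D3(BJ)/def2-SVP, in electronic energy in the gas phase, raises the barrier, counted from the reactant at its lowest located minimum, by 4.7 kcal/mol, and going from B3LYP-D3(BJ)/def2-SVP to ωB97X-D/def2-SVP//B3LYP-D3(BJ)/def2-SVP, in electronic energy in the gas phase, raises the barrier, counted from the reactant at its lowest located minimum, by 5.6 kcal/mol.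

Four further comparisons close the account of the barrier. Going from the gas phase to a conductor-like polarizable continuum model of acetonitrile at B3LYP-D3(BJ)/def2-SVP, in electronic energy, moves the barrier, counted from the reactant at its lowest located minimum, by 0.5 kcal/mol, which counts as about the same, and going from the gas phase to the SMD (solvation model based on density) continuum model of acetonitrile at B3LYP-D3(BJ)/def2-SVP, in electronic energy, moves the barrier, counted from the reactant at its lowest located minimum, by 0.9 kcal/mol, which counts as about the same. In turn, going from the gas phase to a conductor-like polarizable continuum model of toluene at B3LYP-D3(BJ)/def2-SVP, in electronic energy, moves the barrier, counted from the reactant at its lowest located minimum, by 0.3 kcal/mol, which counts as about the same, and going from the gas phase to the SMD (solvation model based on density) continuum model of toluene at B3LYP-D3(BJ)/def2-SVP, in electronic energy, moves the barrier, counted from the reactant at its lowest located minimum, by 0.6 kcal/mol, which counts as about the same.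

The step leads on to the diene and dinitrogen. The calculation places there a reaction energy of -41.2 kcal/mol in electronic energy between the minima at the two ends of the path at ωB97M-V/def2-TZVP//B3LYP-D3(BJ)/def2-SVP in the gas phase. Its companion figure is a reaction energy of -39.3 kcal/mol in electronic energy between the minima at the two ends of the path at B3LYP-D3(BJ)/def2-SVP in the gas phase. A third figure is a reaction energy of -42.0 kcal/mol in electronic energy between the separate, relaxed molecules of the two sides at ωB97M-V/def2-TZVP//B3LYP-D3(BJ)/def2-SVP in the gas phase. As for the energy of the whole step, the blind forecast of -45.0 kcal/mol for the reaction energy in electronic energy between the separate, relaxed molecules of the two sides at ωB97M-V/def2-TZVP//B3LYP-D3(BJ)/def2-SVP in the gas phase was 3.0 kcal/mol too low.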